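Student: When people quote the barrier of this step, which number do they mean?

Tutor: Let us start with the molecules in `CC/[CH:4]=[N+:1](/C)[O-:2].C[C:5](C(=O)C(F)(F)F)=[CH2:6]>>CC[C@H:4]1[N:1](C)[O:2][CH2:6][C@@:5]1(C)C(=O)C(F)(F)F`. C4 carries an ethyl group and a hydrogen, and it is double-bonded to N1. N1 bears a methyl group and a positive formal charge, and its neighbour O2 bears the negative one. In the other partner, C5 carries a methyl group and the trifluoroacetyl group, while C6 is a bare methylene end. C4-C5 forms and O2-C6 forms. C4-N1 drops to a single bond, and C5-C6 drops to a single bond. The product ring holds C4, N1, O2, C6 and C5, five atoms in all.

The step drawn here, read from left to right, is a 1,3-dipolar cycloaddition of a nitrone to an alkene.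

The forecaster reasoned that the barrier would be set mainly by the energy needed to bend both partners. It reasoned that the trifluoromethyl ketone on C5 would make the double bond a ready partner for the nitrone. The forecaster expected a price for joining C4 to C5, which would build a quaternary centre beside C4. It expected O2 to land on C6, and mistook this for the less favourable electronic match, when it is the more favourable one, joining the nitrone's nucleophilic end to the alkene's electrophilic end. The forecaster concluded that the barrier would be raised by that price. For the reaction energy, the forecaster reasoned that trading two pi bonds for two sigma bonds would make the step clearly downhill. It expected the adjacent quaternary and tertiary carbons of the new ring to eat into that gain.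

Now to your question: one saddle point can carry several correct barriers. For what comes next, the level is ωB97M-V/def2-TZVP//B3LYP-D3(BJ)/def2-SVP in the gas phase, the energies are given in electronic energy and a barrier is counted from the separated molecules, unless something else is named. This step's numbers are for its exo transition state, which lies above the endo one. The calculation arrives at a barrier that comes to 10.3 kcal/mol in electronic energy above the separated molecules at ωB97M-V/def2-TZVP//B3LYP-D3(BJ)/def2-SVP in the gas phase. The blind forecast of 18.0 kcal/mol for the barrier in electronic energy above the separated molecules at ωB97M-V/def2-TZVP//B3LYP-D3(BJ)/def2-SVP in the gas phase turned out 7.7 kcal/mol too high.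

Start the count where the two partners already sit together, and the same saddle point shows a barrier that comes to 15.7 kcal/mol in electronic energy above the complex of the two partners at ωB97M-V/def2-TZVP//B3LYP-D3(BJ)/def2-SVP in the gas phase. Counted from the complex of the two partners the barrier in electronic energy at B3LYP-D3(BJ)/def2-SVP in the gas phase is 9.1 kcal/mol higher than counted from the separated molecules. One caution: in a basis of this size each partner borrows the other's basis functions once the two are close, which lowers the complex and the transition state by a few kcal/mol against the separated molecules (basis-set superposition).

Now return to the separated molecules as the zero and vary the method alone.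

Keeping the structures of the saddle point and of the minima on both sides as B3LYP-D3(BJ)/def2-SVP gave them, the barrier in electronic energy above the separated molecules in the gas phase is 4.7 kcal/mol at B3LYP-D3(BJ)/def2-SVP, 14.8 kcal/mol at B3LYP/6-31G(d), 3.2 kcal/mol at PBE0-D3(BJ)/def2-SVP, 10.2 kcal/mol at ωB97X-D/6-311+G(d,p) and 10.3 kcal/mol at ωB97M-V/def2-TZVP. Take the level of the geometries as the reference for each comparison. Set against B3LYP-D3(BJ)/def2-SVP, B3LYP/6-31G(d)//B3LYP-D3(BJ)/def2-SVP raises the barrier, counted from the separated molecules, by 10.1 kcal/mol; both barriers are in electronic energy in the gas phase. In the next comparison, set against B3LYP-D3(BJ)/def2-SVP, ωB97X-D/6-311+G(d,p)//B3LYP-D3(BJ)/def2-SVP raises the barrier, counted from the separated molecules, by 5.5 kcal/mol; both barriers are in electronic energy in the gas phase. Finally, set against B3LYP-D3(BJ)/def2-SVP, PBE0-D3(BJ)/def2-SVP//B3LYP-D3(BJ)/def2-SVP lowers the barrier, counted from the separated molecules, by 1.5 kcal/mol; both barriers are in electronic energy in the gas phase.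

That leaves the place where the step leads. This step has a reaction energy that comes to -20.2 kcal/mol in electronic energy between the minima at the two ends of the path at ωB97M-V/def2-TZVP//B3LYP-D3(BJ)/def2-SVP in the gas phase. It also has a reaction energy that comes to -13.1 kcal/mol in electronic energy between the minima at the two ends of the path at B3LYP-D3(BJ)/def2-SVP in the gas phase. Its overall balance shows a reaction energy that comes to -25.6 kcal/mol in electronic energy between the separate, relaxed molecules of the two sides at ωB97M-V/def2-TZVP//B3LYP-D3(BJ)/def2-SVP in the gas phase. The blind forecast of -27.0 kcal/mol for the reaction energy in electronic energy between the separate, relaxed molecules of the two sides at ωB97M-V/def2-TZVP//B3LYP-D3(BJ)/def2-SVP in the gas phase turned out 1.4 kcal/mol too low, which counts as a hit.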